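`N/[N:8]=[CH:7]/[C:3](=O)[CH3:4]`

C3 is a carbonyl carbon. It carries the oxygen, the methyl carbon C4 and C7. C7 is doubly bonded to N8, and N8 carries an amino group. The reaction as drawn is `N/[N:8]=[CH:7]/[C:3](=O)[CH3:4]>>N[N:8]([CH:7]=[C:3]=O)[CH3:4]`.

The methyl carbon C4 moves from C3 to N8, so C4-N8 forms and C4-C3 breaks. C3-C7 rises to a double bond and C7-N8 drops to a single bond. The reacting atoms form a ring of four atoms at the transition state.

The forecaster reasoned that this shift would be very unfavorable. It reasoned that a methyl group would offer no lone pair or pi system to a bridged transition state. The forecaster argued that a strong carbon-carbon bond would be lost for the sake of a ketene. It expected the product to lie well above the reactant, and it reasoned that the transition state should therefore resemble the product. The forecaster expected a late transition state. It pictured the methyl group largely detached from C3 there, and it expected the loss of C4-C3 to run ahead of the formation of C4-N8. A single stage was also expected, since a free methyl radical or cation would be no viable resting point. The forecaster expected a barrier in the range of a forbidden sigmatropic alkyl shift.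

From here on, energies are given in electronic energy at B3LYP-D3(BJ)/def2-SVP in the gas phase, unless something else is named, and a barrier is counted from the minimum at the reactant end of the path, and the bond orders are of Wiberg's kind, in the IAO basis.

What do the bonds at C4 look like near the top of the climb? The two to watch are C4-N8 and C4-C3. 50% into the stretch of the path in which the bonds change, the electronic energy at B3LYP-D3(BJ)/def2-SVP in the gas phase stands at 88.8 kcal/mol above the minimum at the reactant end of the path; C4-N8 is 2.13 Å long (bond order 0.42), C4-C3 is 2.22 Å long (0.33).

Where does the transition state lie? The transition state lies at 52% of the stretch of the path in which the bonds change. The blind forecast that the transition state would be late does not hold: judged by how far the bond changes have come, the transition state is central.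

How high is that pass? The climb comes out as an 88.9 kcal/mol barrier in electronic energy above the minimum at the reactant end of the path at B3LYP-D3(BJ)/def2-SVP in the gas phase. Beside it stands a 94.2 kcal/mol barrier in electronic energy above the minimum at the reactant end of the path at ωB97M-V/def2-TZVP//B3LYP-D3(BJ)/def2-SVP in the gas phase. The blind forecast of 70.0 kcal/mol for the barrier in electronic energy above the minimum at the reactant end of the path at B3LYP-D3(BJ)/def2-SVP in the gas phase lies 18.9 kcal/mol under the calculated value.

Do the two bonds at C4 change together or one after the other? C4-C3 is half changed at 42% of the stretch of the path in which the bonds change, and C4-N8 is half changed at 55% of that stretch. The blind forecast that C4-C3 would change before C4-N8 along the path has the numbers leaning in its favor: they put C4-C3 ahead, though not by enough on every measure for a firm call.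

Does anything interrupt the path on its way across? The forecast that the path would run in one stage holds: the path runs in one stage.

Beyond the transition state, C4-N8 and C4-C3 are again the bonds to look at. 75% into the stretch of the path in which the bonds change, the electronic energy at B3LYP-D3(BJ)/def2-SVP in the gas phase stands at 77.4 kcal/mol above the minimum at the reactant end of the path; C4-N8 is 1.95 Å long (bond order 0.76), C4-C3 is 2.42 Å long (0.07).

The point at 75% of that stretch is not the path's end: its energy stands 44.7 kcal/mol above the minimum at the product end of the path. The calculation gives a reaction energy in electronic energy between the minima at the two ends of the path at B3LYP-D3(BJ)/def2-SVP in the gas phase that comes to 32.7 kcal/mol.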